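The forecaster could see the two structures, the bonds that change, the level and the medium, and it could see no number of the calculation. The step as drawn is `O=[CH:4][C:2](=[O:6])/[C:8](O)=[CH:9]/O>>O=[CH:4][CH:9](O)[C:8](O)=[C:2]=[O:6]`. In the reactant, the aldehyde carbon C4 is bonded to C2, a ketone carbon bearing O6, and C2 is joined to C8 of an enol unit in which C8 and C9 each carry a hydroxyl group. In the product, C4 is bonded to C9, and C2 is the central carbon of a ketene. One bond forms, C9-C4, and one breaks, C2-C4. C8-C9 drops to a single bond, and C8-C2 rises to a double bond.

The forecaster reasoned that the formyl group would migrate in a single four-centre shift across the C2-C8-C9 backbone. The forecaster judged such a shift orbitally disfavoured and therefore expensive. The forecaster thought that the hydroxyl groups and the formyl group would help a little but not enough to make the step cheap. Both carbon-carbon bonds at the saddle point were expected to be long and nearly equal. The breaking C2-C4 bond was expected to be slightly shorter than the forming C9-C4 bond. The forecaster concluded that the transition state would be central.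

The height of the step is the opening question. The level is ωB97M-V/def2-TZVP//B3LYP-D3(BJ)/def2-SVP in the gas phase and the energies are given in electronic energy, unless something else is named; a barrier is counted from the minimum at the reactant end of the path. Between the two ends, the calculation places a 15.5 kcal/mol reaction energy in electronic energy between the minima at the two ends of the path at ωB97M-V/def2-TZVP//B3LYP-D3(BJ)/def2-SVP in the gas phase. The saddle point carries a single imaginary frequency of 793i cm-1, and the path has a single stage. The climb to that saddle point amounts to a barrier of 68.2 kcal/mol in electronic energy above the minimum at the reactant end of the path at ωB97M-V/def2-TZVP//B3LYP-D3(BJ)/def2-SVP in the gas phase. The blind forecast of 48.0 kcal/mol for the barrier in electronic energy above the minimum at the reactant end of the path at ωB97M-V/def2-TZVP//B3LYP-D3(BJ)/def2-SVP in the gas phase came out 20.2 kcal/mol too low.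

Next comes the geometry of the two carbon-carbon bonds. The optimised structures have C2-C4 at 1.54 Å at the reactant end of the path and C2-C4 at 1.65 Å at the transition state. The forecast of 2.05 Å for C2-C4 came out 0.40 Å too long. On the forming side, the path ends with C9-C4 at 1.52 Å at the product end of the path, and the saddle point has C9-C4 at 1.76 Å at the transition state. The forecast of 2.15 Å for C9-C4 came out 0.39 Å too long.

The electronic description comes next. The bond orders are of Wiberg's kind, in the IAO basis and the charges are IAO charges, at B3LYP-D3(BJ)/def2-SVP. The migrating atom appears as C4 with a charge of 0.22 e at the reactant end of the path and C4 with a charge of 0.15 e at the transition state. The atom it departs from appears as C2 with a charge of 0.28 e at the reactant end of the path and C2 with a charge of 0.33 e at the transition state. The atom receiving it appears as C9 with a charge of 0.02 e at the reactant end of the path and C9 with a charge of -0.01 e at the transition state.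

For the bonds themselves, the saddle point has a C9-C4 bond order of 0.64 and a C2-C4 bond order of 0.71. The three remaining bonds of the list stand at a C8-C2 bond order of 0.99, a C2-O6 bond order of 1.96 and a C8-C9 bond order of 1.11. In terms of progress, C9-C4 stands at 67% of its change in bond order, and C2-C4 stands at 24% of its change in bond order. Along the path C2-C4 lags behind C9-C4. On average the two forming and breaking bonds stand at 46% of their change in bond order at the transition state, and the computed structure has a synchronicity of 0.53 at the transition state. The motion at the saddle point tells the same kind of thing in its own terms: of the stretching of the two forming and breaking bonds in the imaginary mode, C9-C4 makes up 65%. As for where the step stands between its two ends, the blind forecast that the transition state would be central holds: the saddle point is central.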